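A: The forecaster's first thought on `CC[C@@H:1]([CH2:9]CC#N)[N+:7](C)(C)[O-:3]>>CC/[CH:1]=[CH:9]\CC#N.C[N:7](C)[OH:3]` was that the oxide oxygen O3 should take H9 from C9 and that C1-N7 should break in the same cyclic transition state.

B: What can be read off the structures themselves?

A: C1 carries the ethyl arm and N7, and N7 carries two methyl groups and O3. N7 bears the formal plus charge and O3 the formal minus charge. C9 is bonded to C1 and carries H9 and the cyanomethyl arm. As drawn, H9-O3 forms, H9-C9 breaks and C1-N7 breaks. C9-C1 rises to a double bond, with the ethyl and cyanomethyl arms cis across it.

A: As drawn, from left to right, this step is a Cope elimination.

B: How did the forecaster approach the height of the barrier?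

A: The forecaster reasoned from gas-phase eliminations of this family on an electronic-energy scale. It argued that the cis arrangement of the two arms should cost something and that a mild acidifying pull of the cyano group on H9 should partly offset that cost. It judged that moderate substitution should also bear on the value.

B: And the geometry at the saddle point?

A: The forecaster expected C1-N7 to be stretched substantially there, yet still unbroken. H9-O3 should have shortened from its reactant distance, and H9-C9 should have lengthened. The forecaster concluded that the transition state should be central, roughly midway along the path.

B: Good. Now the computed structures. Start with C1-N7.

A: The calculation starts from a C1-N7 distance of 1.57 Å at the reactant end of the path and arrives at a C1-N7 distance of 2.08 Å at the transition state. The forecast of 2.05 Å for C1-N7 turned out 0.03 Å too short, which counts as a hit.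

B: And the hydrogen on its way across?

A: On the carbon side, the optimised structures carry an H9-C9 distance of 1.10 Å at the reactant end of the path and an H9-C9 distance of 1.34 Å at the transition state. On the oxygen side stands an H9-O3 distance of 1.25 Å. The forecast of 1.25 Å for H9-O3 turned out exactly right, which counts as a hit. The finished hydroxyl group has an H9-O3 distance of 0.97 Å at the product end of the path. Along the path H9-C9 and H9-O3 change together.

B: Can we put the electrons behind those distances?

A: Yes, with one definition in place: by bond order is meant the Wiberg bond order in the IAO basis, by charge the IAO charge, at B3LYP-D3(BJ)/def2-SVP. On O3 the calculation has a charge of -0.70 e on O3 at the reactant end of the path and a charge of -0.49 e on O3 at the transition state. N7 carries a charge of 0.27 e on N7 at the reactant end of the path and a charge of 0.12 e on N7 at the transition state.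

B: How far along are the three bonds at the saddle point?

A: The computed values are an H9-O3 bond order of 0.42, an H9-C9 bond order of 0.46 and a C1-N7 bond order of 0.42. Between the two carbons stands a C9-C1 bond order of 1.31. The three forming and breaking bonds have made 49% of their change in bond order on average. Beside that figure comes a synchronicity of 0.98 at the transition state. H9-O3, H9-C9 and C1-N7 are about equally far along at the transition state. The blind forecast that the transition state would be central holds: the saddle point is central.

B: Does anything interrupt the path?

A: The path runs in one stage.

B: Then the energies. What are the terms?

A: Here the level is M06-2X/def2-TZVP//B3LYP-D3(BJ)/def2-SVP in the gas phase, energies are told in electronic energy and a barrier is measured from the minimum at the reactant end of the path, save where something else is named. For the two ends, the figure is a reaction energy that comes to 0.0 kcal/mol between the minima at the two ends of the path, in electronic energy at M06-2X/def2-TZVP//B3LYP-D3(BJ)/def2-SVP in the gas phase.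

B: And the climb between them?

A: For the climb, the calculation gives a barrier that comes to 22.7 kcal/mol above the minimum at the reactant end of the path, in electronic energy at M06-2X/def2-TZVP//B3LYP-D3(BJ)/def2-SVP in the gas phase. The blind forecast of 28.0 kcal/mol for the barrier in electronic energy above the minimum at the reactant end of the path at M06-2X/def2-TZVP//B3LYP-D3(BJ)/def2-SVP in the gas phase turned out 5.3 kcal/mol too high.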